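In `[CH:5]#[N+:2][CH2-:9].C[C:8]#[C:1]C1OCCO1>>C[C:8]1=[C:1](C2OCCO2)[CH2:9][N:2]=[CH:5]1` two bonds have to be made, C5-C8 and C9-C1, and none is drawn as breaking. One reactant is an open chain of three atoms. Its end atom C5 carries one hydrogen and a triple bond to the middle atom N2, which bears a formal positive charge. N2 is singly bonded to the other end atom, C9, a methylene carbon with a formal negative charge. The other reactant is an alkyne whose two triple-bonded carbons are C8 and C1. C8 carries a methyl group, and C1 carries a dioxolane ring, attached through the ring carbon that stands between the two oxygen atoms. That ring has five atoms: two oxygens and three carbons. The product holds a new five-membered ring. Within it, C5 bears a double bond to N2 and a single bond to C8, C9 is a neutral methylene carbon bound to N2 and C1, and C8-C1 is now a double bond. N2 bears no formal charge. Of this reaction's class 30 reactions are computed by us and summarised on a card (the numbers of one class's reactions, counted together); each is, as drawn, a 1,3-dipolar cycloaddition of a nitrile ylide to an alkyne; they all pair a nitrile ylide with a disubstituted alkyne. The setting: electronic energy, ωB97M-V/def2-TZVP//B3LYP-D3(BJ)/def2-SVP, the gas phase; a barrier is measured from the complex of the two partners. On the card the middle eight tenths of the barriers run from 10.8 kcal/mol to 16.2 kcal/mol, around a median of 13.1 kcal/mol. As an estimate for a member left out, the median of the others has a mean absolute error of 1.7 kcal/mol; for 70% of the members it lies within two kcal/mol. The other members' median gives this reaction 13.1 kcal/mol. 13.7 kcal/mol is the barrier from this reaction's own calculation. Among the card's barriers this one lies inside the span that holds eight of ten. At 0.6 kcal/mol too low, the estimate's miss is smaller than the card's mean error of 1.7 kcal/mol. At the saddle point, C5-C8 spans 2.33 Å to 2.51 Å over the card's middle eight tenths, is estimated at 2.45 Å and calculated at 2.47 Å; C9-C1 spans 2.42 Å to 2.63 Å over the card's middle eight tenths, is estimated at 2.54 Å and calculated at 2.43 Å. Which of the two forming bonds is the longer, the estimate has wrong: it says C9-C1, the calculation C5-C8.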